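`C#[CH:7].C/[CH:5]=[C:6](/C)N`

C6 carries a methyl group and an amino group; C5, its neighbour across the double bond, carries a methyl group and a hydrogen atom. C7 is a terminal carbon of the triple bond, and H7 sits on it. The reaction as drawn is `C#[CH:7].C/[CH:5]=[C:6](/C)N>>C#[C:7][C@H:5](C)[C@H:6](C)N`. The C7-H7 bond breaks, the new bonds C5-C7 and C6-H7 form, and C6-C5 drops to a single bond. The reacting atoms C5, C6, C7 and H7 form a ring of four atoms at the transition state.

From these structures one would expect a four-centre addition of a sigma bond across a pi bond to be intrinsically difficult, with poor orbital overlap. The forecaster reasoned that the acidic acetylenic hydrogen and the electron-rich C5 should give the step some polar character, and that this assistance should lower the barrier only in part. The forecaster argued that delivery of H7 to C6 should lose conjugation with the nitrogen. The forecaster expected C5 to begin bonding to C7 before H7 had moved far, and mistakenly thought that negative character developing at C7 would then pull H7 off, though H7 sits on C7 itself and it is C6 that takes it. C5-C7 would then change before C6-H7. The forecaster reasoned that heavy-atom motion would lead and the hydrogen shift would lag, so the transition state should be late; one stage should carry the whole change, with no intermediate.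

For the energies that come next, barriers are counted from the complex of the two partners; unless something else is named they are given in electronic energy, in the gas phase, at B3LYP-D3(BJ)/def2-SVP. By bond order is meant the Wiberg bond order in the IAO basis, by charge the IAO charge. Look at H7 between C7 and C6: at 2% of the stretch of the path in which the bonds change the electronic energy at B3LYP-D3(BJ)/def2-SVP in the gas phase is 42.2 kcal/mol above the complex of the two partners, with C6-H7 at 2.03 Å (bond order 0.02), C5-C7 at 2.64 Å (0.01), C7-H7 at 1.10 Å (0.79).

Where does the transition state lie? The transition state lies at 41% of the stretch of the path in which the bonds change. The blind forecast that the transition state would be late does not hold: judged by how far the bond changes have come at the transition state, 52% on average (under 40% early, over 60% late), the transition state is central; the per cent of the stretch says where it lies on the way, which is another measure. For the height of the climb, the calculation gives a barrier in electronic energy above the complex of the two partners at ωB97M-V/def2-TZVP//B3LYP-D3(BJ)/def2-SVP in the gas phase that comes to 85.1 kcal/mol. Beside it stands a barrier in electronic energy above the complex of the two partners at B3LYP-D3(BJ)/def2-SVP in the gas phase that comes to 83.9 kcal/mol. The blind forecast of 45.0 kcal/mol for the barrier in electronic energy above the complex of the two partners at B3LYP-D3(BJ)/def2-SVP in the gas phase was 38.9 kcal/mol too low.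

Do the bonds change together or one after the other? Along the path C7-H7 changes before C5-C7. In figures, C7-H7 is half changed at 30% of the stretch of the path in which the bonds change, and C5-C7 is half changed at 52% of that stretch. On this measure, the blind forecast that heavy-atom motion would lead, with C5 bonding to C7 before H7 had moved far, does not hold. For the two forming bonds, the blind forecast that C5-C7 would change before C6-H7 along the path stays open: the calculation does not settle it.

Next look at C5-C7 and C6-H7: at 96% of the stretch of the path in which the bonds change the electronic energy at B3LYP-D3(BJ)/def2-SVP in the gas phase is 35.7 kcal/mol above the complex of the two partners, with C6-H7 at 1.08 Å (bond order 0.91), C5-C7 at 1.87 Å (0.91), C7-H7 at 2.08 Å (0.02). At 96% of that stretch the path is not yet at its end: the energy there lies 54.0 kcal/mol above the minimum at the product end of the path. Overall the calculation finds a reaction energy of -18.3 kcal/mol in electronic energy between the minima at the two ends of the path at B3LYP-D3(BJ)/def2-SVP in the gas phase. The blind forecast that the path would run in one stage holds: the path runs in one stage.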